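Student: In the step `N[CH:5]=[CH2:9].C#C[C:8](=O)[C:2](=O)O>>C#C[C:8](=O)[CH2:9][CH:5](N)[C:2](=O)O`, where along the path does the transition state lie, and how do the three carbon-carbon bonds take their turns?

Tutor: Begin with what the drawings show. In `N[CH:5]=[CH2:9]` the amino group sits on C5, and C9 is the unsubstituted methylene end of the double bond. In `C#C[C:8](=O)[C:2](=O)O` C8 is a ketone carbon that carries an ethynyl group on one side and C2 on the other, and C2 is the carbon of a carboxylic acid group. In the product `C#C[C:8](=O)[CH2:9][CH:5](N)[C:2](=O)O` the two alkene carbons stand between C8 and C2. So C9-C8 forms, C5-C2 forms, C2-C8 breaks, and C5-C9 drops to a single bond. The four reacting atoms make a ring of four at the transition state.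

Now to what someone with only these drawings would say. The forecaster reasoned that the nitrogen lone pair pushes electron density onto C9, so that C9 would be the attacking end. It reasoned that C8 should be the willing acceptor, since the ethynyl and carboxyl groups beside it were thought to pull electrons away. The forecaster therefore expected C9-C8 to change before C2-C8. It pictured the carboxyl group then migrating from C8 to C5, and it expected this to give a path in two stages over a single saddle. The forecaster expected the transition state to be central. On the cost, the forecaster argued that charge separation with nothing around to relieve it should be expensive, and that cutting a carbon-carbon single bond should add to the price; it thought that the amino group and the activated ketone would soften the barrier somewhat.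

Let us walk the path. Two conventions are needed before anything else: energies are given in electronic energy at B3LYP-D3(BJ)/def2-SVP in the gas phase, unless something else is named, and a barrier is counted from the complex of the two partners. Also, the charges are IAO charges and the bond orders are of Wiberg's kind, in the IAO basis.

The place to stop is the middle of the stretch, where all three bonds of the four-membered ring can be looked at side by side: 50% into the stretch of the path in which the bonds change, the electronic energy at B3LYP-D3(BJ)/def2-SVP in the gas phase stands at 44.5 kcal/mol above the complex of the two partners; C5-C2 is 2.37 Å long (bond order 0.14), C9-C8 is 1.61 Å long (0.82), C2-C8 is 1.96 Å long (0.45). On the position of the saddle point: the blind forecast that the transition state would be central holds: judged by how far the bond changes have come, the transition state is central. On the sequence: the forecast that C9-C8 would change before C2-C8 along the path holds: along the path C2-C8 lags behind C9-C8.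

What is left to look at beyond the middle is C5-C2, the bond that places the carboxyl carbon on the amine-bearing carbon. Close to the product end of the stretch the calculation gives these values: 97% into the stretch of the path in which the bonds change, the electronic energy at B3LYP-D3(BJ)/def2-SVP in the gas phase stands at 2.5 kcal/mol above the complex of the two partners; C5-C2 is 1.80 Å long (bond order 0.78), C9-C8 is 1.51 Å long (0.97), C2-C8 is 2.49 Å long (0.02). On the shape of the whole path: the blind forecast that the path would run in two stages does not hold: along the path the bonds change in one stage.

Finally, how high is the top? For the climb the calculation gives a barrier of 44.6 kcal/mol in electronic energy above the complex of the two partners at B3LYP-D3(BJ)/def2-SVP in the gas phase. A second energy evaluation on the same geometries gives a barrier of 44.6 kcal/mol in electronic energy above the complex of the two partners at ωB97M-V/def2-TZVP//B3LYP-D3(BJ)/def2-SVP in the gas phase. On the height: the blind forecast of 36.0 kcal/mol for the barrier in electronic energy above the complex of the two partners at B3LYP-D3(BJ)/def2-SVP in the gas phase came out 8.6 kcal/mol too low.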